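`[CH:2]#[N+:3][O-:8].CC[C:9](C(C)(C)C)=[S:1]`

Start with the ring in which the bonds change, and trace it with your finger: S1, C2, N3, O8, C9, and back to S1. Here is the step as drawn: `[CH:2]#[N+:3][O-:8].CC[C:9](C(C)(C)C)=[S:1]>>CC[C@:9]1(C(C)(C)C)[O:8][N:3]=[CH:2][S:1]1`. As drawn, from left to right, this step is a 1,3-dipolar cycloaddition of a nitrile oxide to a thiocarbonyl group. Partner A is `[CH:2]#[N+:3][O-:8]`, which bears C2, N3 and O8, and partner B is `CC[C:9](=[S:1])C(C)(C)C`, which bears S1 and C9.

What has to happen? Two bonds have to form, C2-S1 and O8-C9, and the ring closes. And the bonds already there? As drawn, S1-C9 drops to a single bond, and the triple bond C2-N3 becomes a double bond. Now look at the neighbours. C9 carries an ethyl group and a tert-butyl group, while C2 carries one hydrogen. That leaves you with open questions. How far apart are the reacting atoms at the saddle point? How far has each new bond come? Which partner pays for the bending?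

Go to the saddle point. The optimised structure has 2.44 Å for C2-S1 and 2.42 Å for O8-C9 at the transition state. Compare the closed ring, with C2-S1 measuring 1.75 Å at the product end of the path and O8-C9 measuring 1.45 Å.

How far has each bond come? Here you need a definition: the bond orders are of Wiberg's kind, in the IAO basis and the charges are IAO charges, at B3LYP-D3(BJ)/def2-SVP. In the calculation, C2-S1 has made 26% of its change in bond order at the transition state, and O8-C9 has made 20% of its change in bond order. The saddle point carries a synchronicity of 0.87 at the transition state. And the old bonds? They stand at C2-N3 with a bond order of 2.21 at the transition state, S1-C9 with a bond order of 1.59 and N3-O8 with a bond order of 1.41. Where on the path are you? The transition state is early, and the path runs in one stage.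

Which partner gives electrons? Look at the frontier orbitals of both pairings: the gap from the HOMO of partner B to the LUMO of partner A at B3LYP-D3(BJ)/def2-SVP, 6.1 eV, is larger than the gap from the HOMO of partner A to the LUMO of partner B at B3LYP-D3(BJ)/def2-SVP, 5.7 eV.

Now for the energies, and you need their convention: barriers are counted from the separated molecules; unless something else is named they are given in electronic energy, in the gas phase, at ωB97M-V/def2-TZVP//B3LYP-D3(BJ)/def2-SVP. What does it cost to bend each partner into shape? The electronic distortion energy of partner B at B3LYP-D3(BJ)/def2-SVP in the gas phase, 2.9 kcal/mol, is smaller than that of partner A, 13.0 kcal/mol. Against that cost stands an electronic interaction energy of -15.3 kcal/mol between the two distorted partners at the transition state at B3LYP-D3(BJ)/def2-SVP in the gas phase.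

How high is the climb? The calculation gives a 4.8 kcal/mol barrier in electronic energy above the separated molecules at ωB97M-V/def2-TZVP//B3LYP-D3(BJ)/def2-SVP in the gas phase. And where does the step end? It comes out with a -48.3 kcal/mol reaction energy in electronic energy between the separate, relaxed molecules of the two sides at ωB97M-V/def2-TZVP//B3LYP-D3(BJ)/def2-SVP in the gas phase.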